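`F[C:2]1=[CH:4][CH2:8][CH2:3][CH:6]=[CH:13]1.N#C/[CH:5]=[CH:9]\C#N`

Which bonds have to be made and which broken, among H8-C5, H3-C9, H8-C8 and C3-H3, in `F[C:2]1=[CH:4][CH2:8][CH2:3][CH:6]=[CH:13]1.N#C/[CH:5]=[CH:9]\C#N>>F[c:2]1[cH:4][cH:8][cH:3][cH:6][cH:13]1.N#C[CH2:5][CH2:9]C#N`?

The step drawn here, read from left to right, is a transfer of two hydrogens from a dihydroarene to an alkene, drawn as one step.

What stands on the left? One molecule is a six-membered carbon ring with two ring double bonds, C2-C4 and C6-C13, linked through C13-C2, and a fluorine on C2. The other two ring atoms, C8 and C3, are methylene carbons joined by C8-C3. The partner is an alkene drawn cis about its C5-C9 double bond, with one hydrogen and one cyano group on each of C5 and C9.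

What stands on the right? The ring has become fluorobenzene, and the alkene has become butanedinitrile, an open chain with a cyano group at each end.

Which bonds are new and which are gone? H8-C5 and H3-C9 are new, while H8-C8 and C3-H3 are gone. H8 passes from C8 to C5, and H3 passes from C3 to C9. C5-C9 drops to a single bond.

What sits at the reacting atoms? C8 is bonded to C4 and C3 to C6, and each of the two carries one further hydrogen. C8 lies two ring bonds from the fluorine-bearing C2, and C3 lies three.

All energies are electronic energies in the gas phase; one set of geometries, optimised at B3LYP-D3(BJ)/def2-SVP, serves both levels; each reaction energy is taken between the separate, relaxed molecules of the two sides. This step's reaction energy reads -40.8 kcal/mol at M06-2X/def2-TZVP and -40.2 kcal/mol at ωB97M-V/def2-TZVP, a shift of +0.6 kcal/mol. In this class, with 42 steps counted, the median shift is +0.6 kcal/mol and eight of ten fall between +0.4 kcal/mol and +0.8 kcal/mol; this step, one of those counted, lies inside that span. Given a further step of the class, the reaction energy at ωB97M-V/def2-TZVP is estimated as the one at M06-2X/def2-TZVP plus 0.6 kcal/mol, give or take 0.2 kcal/mol, as far as that span reaches from the median; such a margin covers the move from one level to the other and says nothing of the error left at the second. Worked on this step, -40.8 kcal/mol plus 0.6 kcal/mol makes -40.2 kcal/mol: the value at ωB97M-V/def2-TZVP, to the tenth.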